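When `C[N-:1][N+:8]#[C:5]c1ccc(F)cc1` meets `C[C:9]#[C:7]Br`, which of the two possible rings closes, and what sets the two transition states apart?

Two new bonds have to be made, and no bond is drawn as broken. The chain of N1, N8 and C5 has two ends, C5 and N1, and each end has to take up one of the carbons C7 and C9. C7 carries the bromine and C9 carries a methyl group, so there are two ways to pair them.

On the bromo-bearing carbon at carbon path, C5-C7 forms and N1-C9 forms: `C[N-:1][N+:8]#[C:5]c1ccc(F)cc1.C[C:9]#[C:7]Br>>C[n:1]1[n:8][c:5](-c2ccc(F)cc2)[c:7](Br)[c:9]1C`. C7 is then bonded to C5, the carbon with the fluorophenyl ring, and C9 is bonded to N1, the nitrogen with the other methyl group.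

On the bromo-bearing carbon at nitrogen path the pairing is crossed, and C5-C9 forms and N1-C7 forms: `C[N-:1][N+:8]#[C:5]c1ccc(F)cc1.C[C:9]#[C:7]Br>>C[n:1]1[n:8][c:5](-c2ccc(F)cc2)[c:9](C)[c:7]1Br`. Here C7 is bonded to N1, and C9 is bonded to C5.

The two products, `C[c:9]1[c:7](Br)[c:5](-c2ccc(F)cc2)[n:8][n:1]1C` and `C[c:9]1[c:5](-c2ccc(F)cc2)[n:8][n:1](C)[c:7]1Br`, are isomers. Each holds a five-membered ring made of N1, N8, C5, C7 and C9, and the formal charges drawn on N1 and N8 are gone. C5-N8 and C7-C9 are drawn triple in the reactants and stand as ring bonds in the products.

Three things are open. How far has each new bond come at each transition state? How high is each barrier? Do the two transition states differ in the charges on the reacting atoms?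

Charges are IAO charges and bond orders are Wiberg bond orders in the IAO basis, at B3LYP-D3(BJ)/def2-SVP. Take the bromo-bearing carbon at carbon path, where the reacting atoms form a ring of five atoms at the transition state. Here C5-C7 has made 16% of its change in bond order at the transition state of the bromo-bearing carbon at carbon path, and N1-C9 has made 14% of its change in bond order. Are the two new bonds in balance? C5-C7 and N1-C9 are about equally far along at the transition state of the bromo-bearing carbon at carbon path.

Now the crossed pairing, the bromo-bearing carbon at nitrogen path, where the reacting atoms also form a ring of five atoms at the transition state. On this path C5-C9 has made 14% of its change in bond order at the transition state of the bromo-bearing carbon at nitrogen path, and N1-C7 has made 15% of its change in bond order. And the balance here? N1-C7 and C5-C9 are about equally far along at the transition state of the bromo-bearing carbon at nitrogen path. Where do the two transition states stand on their paths? The transition state is early in both paths.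

With the bonds followed, the energies come in: here the level is ωB97M-V/def2-TZVP//B3LYP-D3(BJ)/def2-SVP in the gas phase, energies are told in electronic energy and a barrier is measured from the separated molecules, save where something else is named. For the two barriers, the calculation finds that the barrier in electronic energy above the separated molecules at ωB97M-V/def2-TZVP//B3LYP-D3(BJ)/def2-SVP in the gas phase on the bromo-bearing carbon at nitrogen path, 8.8 kcal/mol, and that on the bromo-bearing carbon at carbon path, 9.2 kcal/mol, are about the same. Put as one gap, the barrier in electronic energy above the separated molecules at ωB97M-V/def2-TZVP//B3LYP-D3(BJ)/def2-SVP in the gas phase of the bromo-bearing carbon at carbon path and that of the bromo-bearing carbon at nitrogen path lie 0.4 kcal/mol apart, which counts as about the same. As for the choice between the two pairings, the bromo-bearing carbon at nitrogen path and the bromo-bearing carbon at carbon path lie too close to name a winner.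

What differs between the two transition states? Take the atoms that carry the new bonds, beginning with C5, where the charge on C5 at the transition state of the bromo-bearing carbon at carbon path, 0.05 e, is more positive than that at the transition state of the bromo-bearing carbon at nitrogen path, -0.01 e. At N1, the charge on N1 at the transition state of the bromo-bearing carbon at carbon path, -0.22 e, is more negative than that at the transition state of the bromo-bearing carbon at nitrogen path, -0.19 e. The two carbons from `C[C:9]#[C:7]Br` remain. On the bromo-bearing carbon at carbon path they carry a charge of -0.24 e on C7 at the transition state of the bromo-bearing carbon at carbon path and a charge of -0.03 e on C9. On the bromo-bearing carbon at nitrogen path they carry a charge of -0.21 e on C7 at the transition state of the bromo-bearing carbon at nitrogen path and a charge of -0.06 e on C9.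

For the two products, the reaction energy in electronic energy between the separate, relaxed molecules of the two sides at ωB97M-V/def2-TZVP//B3LYP-D3(BJ)/def2-SVP in the gas phase on the bromo-bearing carbon at nitrogen path, -115.8 kcal/mol, is higher than that on the bromo-bearing carbon at carbon path, -117.2 kcal/mol. Last comes the level of the geometries, where the barrier in electronic energy above the separated molecules at B3LYP-D3(BJ)/def2-SVP in the gas phase on the bromo-bearing carbon at nitrogen path, 5.4 kcal/mol, and that on the bromo-bearing carbon at carbon path, 5.6 kcal/mol, are about the same.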